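`C[C:1]#[C:2]C.Fc1c(F)c(F)c([S:4][OH:5])c(F)c1F>>C/[CH:1]=[C:2](\C)[S@:4](c1c(F)c(F)c(F)c(F)c1F)=[O:5]`

`C[C:1]#[C:2]C.Clc1cccc([S:4][OH:5])c1>>C/[CH:1]=[C:2](\C)[S@@:4](c1cccc(Cl)c1)=[O:5]`

The two reactions shown share their class: either one, taken from left to right as drawn, is a syn addition of a sulfenic acid to an alkyne over five centres, giving the vinyl sulfoxide.

The single change between the two: the aryl group on S4, a pentafluorophenyl ring in the pentafluorophenyl member and a 3-chlorophenyl ring in the 3-chlorophenyl member.

Left-hand side in both members, two molecules: the alkyne, with its triple bond between C1 and C2 and a methyl group on each of those carbons, and the sulfenic acid, where S4 carries the aryl ring and O5, and O5 carries H5. Right-hand side, one molecule: the vinyl sulfoxide.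

Bonds on the right that the left lacks: C1-H5 and C2-S4, so both of these form. Gone on the right: O5-H5, which breaks. C1-C2 is drawn triple on the left and double on the right. The sulfur-oxygen bond is drawn single on the left and double on the right.

Where the changed group sits: on the left its ring carbon is bonded directly to S4, and on the right it is bonded to that same atom, so the ring stands on an atom whose bonds change, on both sides. The halogens are further off. In the pentafluorophenyl ring, a fluorine sits on each of the five remaining ring carbons; in the 3-chlorophenyl ring, one chlorine sits in the meta position relative to S4.

Structures are not part of the comparison: reactants and products are the gas-phase ones in both media; lower means more negative or less positive, and a lower member is named only where the two differ by more than 1.0 kcal/mol; neither the kind of energy nor the level changes: each number is an electronic reaction energy at B3LYP-D3(BJ)/def2-SVP; right-hand side less left-hand side, taken between the separate, relaxed molecules of the two sides: that is either member's reaction energy.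

In the gas phase the pentafluorophenyl member shows a reaction energy of -19.3 kcal/mol, the 3-chlorophenyl member one of -21.7 kcal/mol; the two differ by 2.4 kcal/mol, with the 3-chlorophenyl member the lower.

The reaction energies in a conductor-like polarizable continuum model of toluene are -19.1 kcal/mol (the pentafluorophenyl member) and -20.9 kcal/mol (the 3-chlorophenyl member); the difference comes to 1.8 kcal/mol, and the lower value belongs to the 3-chlorophenyl member.

The 3-chlorophenyl member's reaction energy less the pentafluorophenyl member's equals the energy of an exchange on paper, in which the 3-chlorophenyl member's reaction runs forwards and the pentafluorophenyl member's backwards.

Between the gas phase and the conductor-like model of toluene the shifts in reaction energy are +0.2 kcal/mol for the pentafluorophenyl member, +0.8 kcal/mol for the 3-chlorophenyl member; that takes the difference from -2.4 kcal/mol to -1.8 kcal/mol: a change of 0.6 kcal/mol.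

From 172 reactions of this class 217 pairs were formed and counted: this change of medium shifts a reaction energy by 0.5 kcal/mol and the difference within a pair by 0.3 kcal/mol, median sizes; in eight pairs out of ten the difference changes by at most 0.5 kcal/mol; a lower member can be named in the gas phase in 144 pairs: in the conductor-like model of toluene the same member is lower in 137, the other in none, and the call is too close in 7; that count includes this pair.

If a further pair from the class is to be judged, take the difference as it stands in the gas phase and use that value in the conductor-like model of toluene: eight pairs out of ten stay within 0.5 kcal/mol; the ranking is kept in 137 of 144 ranked pairs; the 0.3 kcal/mol of a difference compares with 0.5 kcal/mol for a reaction energy on its own: larger, though not double; whether the continuum model is right in itself, these counts do not say.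

The rule, applied to this pair, misses by 0.6 kcal/mol, outside the 0.5 kcal/mol allowed; and the 3-chlorophenyl member keeps the lower reaction energy from the gas phase to the conductor-like model of toluene.

How often such an estimate holds was counted on some computed cases of the class; for further cases it may hold less often.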